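In the alkene `C/[CH:1]=[CH:3]\c1cccnc1`, C1 bears a methyl group and one hydrogen, and C3 bears one hydrogen and a pyridine ring. That six-membered ring is joined to C3 through a ring carbon separated from the ring nitrogen by one other carbon. The methyl group and the pyridine ring stand cis across the double bond as drawn. The other reactant, `[CH2:7]=[S+:6][O-:5]`, is a chain of three heavy atoms: the methylene carbon C7, the sulfur S6 with a formal positive charge, and the oxygen O5 with a formal negative charge. The product is `C[C@@H:1]1[CH2:7][S:6][O:5][C@@H:3]1c1cccnc1`. The step drawn here, read from left to right, is a 1,3-dipolar cycloaddition of a sulfine (a thiocarbonyl oxide) to an alkene. Two bonds form, each from one end of that chain to an alkene carbon: C7-C1 and O5-C3. C1-C3 drops to a single bond, and C7-S6 drops to a single bond. The new five-membered ring runs through C1, C7, S6, O5 and C3, with sulfur and oxygen as direct neighbours. S6 and O5 carry no formal charge in the product. C1 and C3 are drawn as stereocentres in the product. A reaction energy is the difference between the separate, relaxed molecules of the two sides; both levels are run on one set of geometries, from B3LYP-D3(BJ)/def2-SVP; electronic energies in the gas phase are used throughout. This step's reaction energy is -44.6 kcal/mol at B3LYP-D3(BJ)/def2-SVP and -26.9 kcal/mol at B3LYP-D3(BJ)/def2-TZVP; the shift is +17.7 kcal/mol. Among the 512 steps counted for this class, the shift has a median of +18.3 kcal/mol, eight of ten from +17.3 kcal/mol to +19.8 kcal/mol; among those counted, this step lies inside that span. On a further step of the class, add 18.3 kcal/mol to the value at B3LYP-D3(BJ)/def2-SVP, and the result estimates its reaction energy at B3LYP-D3(BJ)/def2-TZVP, with a margin of 1.5 kcal/mol, that span's farthest reach from its median; it is the shift's spread that the margin measures: how near either level comes to the true value is another matter. For this step the rule yields -44.6 kcal/mol plus 18.3 kcal/mol, that is -26.3 kcal/mol; the value computed at B3LYP-D3(BJ)/def2-TZVP is -26.9 kcal/mol, 0.6 kcal/mol away, inside the margin.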